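`C1CC1[C:5]#[N+:6][O-:3].O=C/[CH:7]=[CH:8]/C(F)(F)F`

Five atoms carry all of the bond changes in this reaction: O3, N6 and C5 of the nitrile oxide, and C7 and C8 of the alkene. Closed up, they make the ring of the product, and they are the ring to keep an eye on all the way through.

The nitrile oxide is `C1CC1[C:5]#[N+:6][O-:3]`. C5 carries a cyclopropyl group and is drawn with a triple bond to N6, which bears the formal positive charge; O3 sits at the end of the chain with the formal negative charge. The alkene partner is `O=C/[CH:7]=[CH:8]/C(F)(F)F`, a trans alkene with the aldehyde group on C7 and the trifluoromethyl group on C8. The product is `O=C[C@H:7]1[C:5](C2CC2)=[N:6][O:3][C@@H:8]1C(F)(F)F`. Reading one drawing against the other, C5-C7 forms and O3-C8 forms. C7-C8 drops to a single bond, and the triple bond between C5 and N6 is drawn as a double bond in the product. The aldehyde-bearing carbon ends up next to the carbon that holds the cyclopropyl group, and the trifluoromethyl-bearing carbon ends up on oxygen.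

That leaves the things a drawing cannot tell. Where on the path does the transition state lie? How far have the two new bonds come when the energy peaks? Do the bonds change in one go or with a pause in between? And how high is the climb?

Two conventions are needed for the walk along the path. For the energies, energies are given in electronic energy at B3LYP-D3(BJ)/def2-SVP in the gas phase, unless something else is named, and a barrier is counted from the complex of the two partners. For the bonds, the charges are IAO charges and the bond orders are of Wiberg's kind, in the IAO basis.

Start at the reactant end and look at the two gaps that have to close, the carbon-carbon one and the oxygen-carbon one. In the calculation, at 2% of the stretch of the path in which the bonds change the electronic energy at B3LYP-D3(BJ)/def2-SVP in the gas phase is 4.9 kcal/mol above the complex of the two partners, with C5-C7 at 2.62 Å (bond order 0.05), O3-C8 at 2.49 Å (0.08).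

The next thing to look for is the top of the hill. As for its place, the transition state lies at 40% of the stretch of the path in which the bonds change. There the optimised structure keeps the alkene partner s-trans, with the five reacting atoms in their ring. On the state of the two new bonds at that point, O3-C8 and C5-C7 are about equally far along at the transition state. On the character of the saddle point, judged by how far the bond changes have come, the transition state is early.

How high is it? The path's own level has a barrier in electronic energy above the complex of the two partners at B3LYP-D3(BJ)/def2-SVP in the gas phase that comes to 10.9 kcal/mol. A second energy evaluation on the same geometry yields a barrier in electronic energy above the complex of the two partners at ωB97M-V/def2-TZVP//B3LYP-D3(BJ)/def2-SVP in the gas phase that comes to 12.4 kcal/mol.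

Beyond the top, the question is whether the ring closure halts anywhere. On that, along the path the bonds change in one stage. Each new bond also has a midpoint of its own: C5-C7 reaches half of its change at 55% of the stretch of the path in which the bonds change, and O3-C8 reaches half of its change at 57% of that stretch.

What remains is to look at the same two contacts again on the product side of the hill, where the ring of the product is taking its form. Here at 73% of the stretch of the path in which the bonds change the electronic energy at B3LYP-D3(BJ)/def2-SVP in the gas phase is 2.6 kcal/mol below the complex of the two partners, with C5-C7 at 1.81 Å (bond order 0.72), O3-C8 at 1.86 Å (0.65).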